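The bonds we have to make and break come first, so here is the step on the board: `C1(C(OC(C=1c1cc(OC)c(OC)c(c1)OC)=O)=O)c1[c:7]c(c(OC)cc1)OC[CH:3]=[CH2:1]>>O(C)c1c(c(cc(C2=C(c3ccc(OC)c4[c:7]3[C@H:3]([CH2:1])CO4)C(OC2=O)=O)c1)OC)OC`. C3-C7 forms, C1-C3 turns into a single bond, and we see no bond drawn as breaking. The change drawn is an attack of an aryl radical on an allyl group that makes a five-membered ring.

Now let us look at what sits around the reacting atoms. C7 carries the radical in the reactant. Its two ring neighbours are the carbon bearing the allyloxy oxygen and the carbon bearing the anhydride ring, and that anhydride ring holds a trimethoxyphenyl group on its other alkene carbon. The oxygen leads through one methylene carbon to C3, so the tether between the two reacting centres is drawn in full. In the product, C3 belongs to the new ring and C1 hangs off it as a methylene end bearing the radical.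

So we have two questions about the transition state. How close have C3 and C7 come there? And how far has C1-C3 moved from its length in the reactant? The transition state has C3-C7 at 2.38 Å at the transition state and a C1-C3 distance of 1.34 Å at the transition state. Beside that picture we put the reactant, with C1-C3 at 1.32 Å at the reactant end of the path. The product has C3-C7 at 1.52 Å at the product end of the path and a C1-C3 distance of 1.48 Å in the path's last minimum.

What is the barrier, and where does the step come out? One convention for the energies: gas-phase free energy (Grimme's treatment of low modes, 298 K, 1 atm) is meant, counted from the minimum at the start of the path. The neural network potential OrbMol v2 provided both geometries and energies. This step has a 1.7 kcal/mol barrier. For the balance of the step, the computation finds a reaction energy of -34.1 kcal/mol, between the two end minima. The barrier comes from one starting conformer. The potential was fitted to ωB97M-V in def2-TZVPD.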